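`C[Si](C)(C)CC[C:8]#[CH:5].C[B:2](Cl)[Cl:7]`

Two bonds have to be made, C8-B2 and C5-Cl7, and one has to be broken, B2-Cl7, in the step we have on the board: `C[Si](C)(C)CC[C:8]#[CH:5].C[B:2](Cl)[Cl:7]>>C[Si](C)(C)CC/[C:8](=[CH:5]/[Cl:7])[B:2](C)Cl`. As drawn, from left to right, this step is a haloboration of an alkyne, boron and the halogen adding to one side over four centres. Partner A is `[CH:5]#[C:8]CC[Si](C)(C)C`, which bears C5 and C8, and partner B is `C[B:2](Cl)[Cl:7]`, which bears B2 and Cl7.

Let us read the drawing. C8 carries the two-carbon chain that ends in the trimethylsilyl group, and C5 carries only its hydrogen. B2 holds a methyl group and two chlorines, of which Cl7 is the one that moves. The triple bond C8-C5 ends up as a double bond, with B2 on C8 and Cl7 on C5.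

Our yardstick for what comes next: the charges are IAO charges and the bond orders are of Wiberg's kind, in the IAO basis, at B3LYP-D3(BJ)/def2-SVP. How long are the three bonds at the saddle point, and how far has each one come? The optimised structure has C8-B2 at 1.69 Å and C5-Cl7 at 2.38 Å and B2-Cl7 at 1.98 Å at the transition state. At the ends of the path we find B2-Cl7 measuring 1.77 Å at the reactant end of the path, C5-Cl7 measuring 1.74 Å at the product end of the path and C8-B2 measuring 1.56 Å. Now the bond orders: C8-B2 has covered 64% of the way to its product bond order at the transition state, C5-Cl7 has covered 28% of the way to its product bond order, and B2-Cl7 has covered 37% of the way to its product bond order.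

Where does that place the saddle point between the two ends? This is a central transition state, and on average the three forming and breaking bonds stand at 43% of their change in bond order at the transition state.

Does Cl7 leave B2 in the same motion that carries it to C5, and is there any intermediate on the way? In the calculation, along the path the bonds change in one stage, and along the path C5-Cl7 and B2-Cl7 change together.

Which partner gives electrons to the other? Partner A has given up 0.29 e of charge at the transition state, and partner B has taken up 0.29 e of charge at the transition state. And the frontier orbitals? The gap from the HOMO of partner A to the LUMO of partner B at B3LYP-D3(BJ)/def2-SVP, 6.1 eV, is smaller than the gap from the HOMO of partner B to the LUMO of partner A at B3LYP-D3(BJ)/def2-SVP, 9.3 eV.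

Now we can ask how high the pass is. For the energies, here the level is ωB97M-V/def2-TZVP//B3LYP-D3(BJ)/def2-SVP in the gas phase, energies are told in free energy (low modes after Grimme, 1 atm) and a barrier is measured from the complex of the two partners, save where something else is named. The climb to this saddle point comes out as a barrier that comes to 25.0 kcal/mol above the complex of the two partners, in free energy (low modes after Grimme, 1 atm) at ωB97M-V/def2-TZVP//B3LYP-D3(BJ)/def2-SVP in the gas phase.

What does it cost to bend each partner into shape? The electronic distortion energy of partner A at B3LYP-D3(BJ)/def2-SVP in the gas phase, 16.5 kcal/mol, is smaller than that of partner B, 29.2 kcal/mol. Set against the attraction between them, the 16.5 kcal/mol of electronic energy to distort partner A, the 29.2 kcal/mol of electronic energy to distort partner B and the electronic interaction energy of -32.9 kcal/mol between them add up to the barrier of 12.8 kcal/mol in electronic energy above the separated molecules at B3LYP-D3(BJ)/def2-SVP in the gas phase.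

And where does the step end? The calculation closes it with a reaction energy of -3.5 kcal/mol between the minima at the two ends of the path, in free energy (low modes after Grimme, 1 atm) at ωB97M-V/def2-TZVP//B3LYP-D3(BJ)/def2-SVP in the gas phase.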